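Student: What does this step do, atom by atom, and what barrier should I quote for it?

Tutor: Take the groups that sit on or next to the reacting atoms in the drawn reaction, `C[C:2](=[CH2:8])[CH-:3][N+:6](c1ccc(Br)cc1)=[CH2:5]>>C[C:2]1=[CH:3][N:6](c2ccc(Br)cc2)[CH2:5][CH2:8]1`. As drawn, from left to right, this step is a 1,5-electrocyclisation of a C-vinyl azomethine ylide. The reactant is neutral overall but carries two formal charges. C3, a carbon with one hydrogen, bears the negative charge, and its neighbour N6 bears the positive charge. N6 also holds a bromophenyl group, with the bromine para to the nitrogen, and is double-bonded to C5, a methylene end. On the other side of C3 stands C2, which bears a methyl group and is double-bonded to C8, the second methylene end. The open chain therefore runs C8, C2, C3, N6, C5. The new bond C5-C8 forms between its two ends. C2-C8 drops to a single bond, N6-C5 drops to a single bond, and C3-C2 rises to a double bond. The product carries no formal charge: it is a five-membered ring of four carbons and one nitrogen, with one double bond. One level serves throughout, B3LYP-D3(BJ)/def2-SVP, and the energies are electronic; each barrier stands above the reactant at its lowest located minimum; nothing was optimised in a solvent model: the gas-phase geometries are kept, and the energy in such a model is computed on them as they are. In a conductor-like polarizable continuum model of acetonitrile this step's barrier is 7.9 kcal/mol; in the SMD (solvation model based on density) continuum model of acetonitrile it is 7.4 kcal/mol: a change of -0.5 kcal/mol. Looking at all 169 counted steps of this class, the median shift of the barrier is -0.5 kcal/mol; eight of ten lie between -0.6 kcal/mol and -0.3 kcal/mol; this step, itself counted, lies within that span. For a further step that belongs to this class, the estimate of the barrier in the SMD model of acetonitrile is the value in the conductor-like model of acetonitrile less 0.5 kcal/mol, in most cases within 0.2 kcal/mol, the span's greatest distance from the median; what the margin covers is the shift's spread among the counted steps, not a model's error. Put to this step, the rule gives 7.9 kcal/mol less 0.5 kcal/mol, or 7.4 kcal/mol: to the tenth the barrier computed in the SMD model of acetonitrile; had nothing been taken off, 0.5 kcal/mol would lie between the two.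

How often such an estimate holds was counted on some computed cases of the class; for further cases it may hold less often.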